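`[CH:4]#[N+:2][NH-:9].CC(C)(C)[CH:7]=[CH2:1]`

Bonds to track for this step: C4-C1 forms and N9-C7 forms. Those are the only two new bonds, and nothing is cleaved outright. The partners are `[CH:4]#[N+:2][NH-:9]` and `CC(C)(C)[CH:7]=[CH2:1]`. In the three-atom partner C4 sits at one end and N9 at the other end, with N2 in the middle carrying the formal positive charge and N9 the negative one. In the alkene, C1 is the methylene end and C7 is the carbon that bears the tert-butyl group. So the carbon end of the three-atom partner goes to the methylene carbon, and the nitrogen end goes to the substituted carbon. As drawn, C4-N2 drops to a double bond and C1-C7 drops to a single bond. The product is `CC(C)(C)[C@@H:7]1[NH:9][N:2]=[CH:4][CH2:1]1`, with the tert-butyl group on the carbon next to the ring nitrogen that keeps its hydrogen. At the saddle point the reacting atoms form a ring of five atoms: C4, N2, N9, C7, C1.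

Note to self on how the energies were obtained. The saddle point and the minima on both sides were optimised at B3LYP-D3(BJ)/def2-SVP; every other level named below is a single point on those structures. Convention for these notes: unless something else is named, an energy here is an electronic energy at B3LYP-D3(BJ)/def2-SVP in the gas phase, and a barrier is counted from the separated molecules.

How high is the climb at the geometry's own level? For the approach of the two partners the calculation finds a 4.2 kcal/mol barrier in electronic energy above the separated molecules at B3LYP-D3(BJ)/def2-SVP in the gas phase. What comes back on ring closure? The computed answer is a reaction energy in electronic energy between the separate, relaxed molecules of the two sides at B3LYP-D3(BJ)/def2-SVP in the gas phase that comes to -64.6 kcal/mol.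

Now the question these notes are really for: what does the barrier look like at the other levels, and by how much does each differ from the starting one? Taking the two levels that share a functional, small basis set and then the triple-zeta one: going from B3LYP-D3(BJ)/def2-SVP to M06-2X/6-31G(d)//B3LYP-D3(BJ)/def2-SVP, in electronic energy in the gas phase, raises the barrier, counted from the separated molecules, by 1.3 kcal/mol. Next, going from B3LYP-D3(BJ)/def2-SVP to M06-2X/def2-TZVP//B3LYP-D3(BJ)/def2-SVP, in electronic energy in the gas phase, raises the barrier, counted from the separated molecules, by 4.8 kcal/mol. For the remaining level, going from B3LYP-D3(BJ)/def2-SVP to ωB97X-D/6-311+G(d,p)//B3LYP-D3(BJ)/def2-SVP, in electronic energy in the gas phase, raises the barrier, counted from the separated molecules, by 3.2 kcal/mol.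

All four barriers side by side, for quick lookup when I come back to this: keeping the structures of the saddle point and of the minima on both sides as B3LYP-D3(BJ)/def2-SVP gave them, the barrier in electronic energy above the separated molecules in the gas phase is 4.2 kcal/mol at B3LYP-D3(BJ)/def2-SVP, 5.5 kcal/mol at M06-2X/6-31G(d), 9.0 kcal/mol at M06-2X/def2-TZVP and 7.5 kcal/mol at ωB97X-D/6-311+G(d,p).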